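The forecaster thought at once of the two ends that would have to meet. The reaction as drawn is `C[C:3](C)=[S+:5][O-:4].C[C:8]#[C:1]c1ccc([N+](=O)[O-])cc1>>C[C:3]1(C)[S:5][O:4][C:8](C)=[C:1]1c1ccc([N+](=O)[O-])cc1`. The step drawn here, read from left to right, is a 1,3-dipolar cycloaddition of a sulfine (a thiocarbonyl oxide) to an alkyne. Partner A is `C[C:3](C)=[S+:5][O-:4]`, which bears C3, O4 and S5, and partner B is `C[C:8]#[C:1]c1ccc([N+](=O)[O-])cc1`, which bears C1 and C8. In partner A, C3 carries two methyl groups and is double-bonded to S5, and S5 carries O4. In partner B, C1 carries the nitrophenyl ring and C8 carries a methyl group. The product is a five-membered ring made of C3, S5, O4, C8 and C1. Two bonds form, C3-C1 and O4-C8, the C3-S5 double bond drops to a single bond, and the C1-C8 triple bond drops to a double bond.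

The forecaster reasoned, probably mistakenly, that C3 would be the soft, nucleophilic end of partner A; in a sulfine the nucleophilic end is usually the oxygen. It reasoned, mistakenly, that the nitro group would pull electron density away from C1 and make that carbon the electrophilic site; the nitrophenyl ring in fact makes the far carbon, C8, the electrophilic one. The forecaster judged O4 to be the harder and, on its probably mistaken view of the sulfine, less nucleophilic end. From the forecaster's premises one would expect C3-C1 to be the shorter of the two contacts at the saddle point, and O4-C8 would be the longer one. On the cost of the step, the forecaster thought that bending the linear triple bond should take energy. It also expected the two methyl groups on C3 to hinder the approaching aryl group. Against those costs, the forecaster argued that the nitro group should lower the acceptor orbital of partner B, and it judged the sulfine to be a fairly reactive partner. The forecaster weighed these points and settled on a definite barrier above the complex of the two partners. The forecaster inferred that the new bonds would still be long at the saddle point, and it concluded that the transition state should be early.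

Now to the calculation. It locates a saddle point with a single imaginary frequency of 422i cm-1, and the path runs in one stage. The first contact to look at is the carbon-carbon one, and the optimised structure has C3-C1 measuring 2.46 Å at the transition state. The forecast of 2.20 Å for C3-C1 was 0.26 Å too short. On the oxygen side the same structure shows O4-C8 measuring 1.91 Å, and the forecast of 2.60 Å for O4-C8 was 0.69 Å too long. The ring itself has C3-C1 measuring 1.53 Å at the product end of the path and O4-C8 measuring 1.36 Å.

What does reaching this geometry cost? The level is ωB97M-V/def2-TZVP//B3LYP-D3(BJ)/def2-SVP in the gas phase and the energies are given in electronic energy with zero-point energy, unless something else is named; a barrier is counted from the complex of the two partners. On the orbital side, two pairings are open to the partners. The gap from the HOMO of partner A to the LUMO of partner B at B3LYP-D3(BJ)/def2-SVP, 3.7 eV, is smaller than the gap from the HOMO of partner B to the LUMO of partner A at B3LYP-D3(BJ)/def2-SVP, 5.2 eV. Bending both molecules into shape has its price: the electronic distortion energy of partner A at B3LYP-D3(BJ)/def2-SVP in the gas phase, 13.9 kcal/mol, and that of partner B, 13.8 kcal/mol, are about the same. Against that price stands an electronic interaction energy of -16.5 kcal/mol between the two distorted partners at the transition state at B3LYP-D3(BJ)/def2-SVP in the gas phase. The climb comes in two entries here. One is a barrier in electronic energy above the separated molecules at B3LYP-D3(BJ)/def2-SVP in the gas phase that comes to 11.3 kcal/mol. The other is a barrier in electronic energy with zero-point energy above the complex of the two partners at ωB97M-V/def2-TZVP//B3LYP-D3(BJ)/def2-SVP in the gas phase that comes to 30.5 kcal/mol. The blind forecast of 20.0 kcal/mol for the barrier in electronic energy with zero-point energy above the complex of the two partners at ωB97M-V/def2-TZVP//B3LYP-D3(BJ)/def2-SVP in the gas phase was 10.5 kcal/mol too low. Over the top, the path ends at the ring, with a reaction energy of -35.2 kcal/mol in electronic energy with zero-point energy between the minima at the two ends of the path at ωB97M-V/def2-TZVP//B3LYP-D3(BJ)/def2-SVP in the gas phase.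

How far have the bonds come at the saddle point? Charges are IAO charges and bond orders are Wiberg bond orders in the IAO basis, at B3LYP-D3(BJ)/def2-SVP. The two new contacts stand at C3-C1 with a bond order of 0.24 at the transition state and O4-C8 with a bond order of 0.42. The old framework shows C3-S5 with a bond order of 1.34, C1-C8 with a bond order of 2.29 and S5-O4 with a bond order of 1.08. In the motion across the saddle, C3-C1 makes up 35% of the stretching of the two forming bonds in the imaginary mode, and O4-C8 makes up 65% of the stretching of the two forming bonds in the imaginary mode. C3-C1 has covered 25% of the way to its product bond order at the transition state, and O4-C8 has covered 39% of the way to its product bond order. On average the two forming bonds stand at 32% of their change in bond order. The blind forecast that the transition state would be early holds: the saddle point is early.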